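`C[N-:2][N+:1]#[C:7]C(F)(F)F.CC[C:8](C)=[CH2:3]`

The ring in which the bonds change has five atoms, and it runs C7, N1, N2, C3, C8 and back to C7. Three of these atoms come from one molecule and two from the other.

The three-atom piece belongs to `C[N-:2][N+:1]#[C:7]C(F)(F)F`. As drawn, N2 at one end carries a negative charge and a methyl group. N1 in the middle carries a positive charge and has no substituent. C7 at the other end is tied to N1 by a triple bond and carries the trifluoromethyl group.

The two-atom piece belongs to the alkene `CC[C:8](C)=[CH2:3]`, a plain hydrocarbon with one carbon-carbon double bond. C3 is its methylene end, with two hydrogens and no other group. C8 at the other end of the double bond has no hydrogen and carries a methyl group and an ethyl group.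

Two bonds form. C7-C8 forms between the carbon end of the three-atom piece and the substituted carbon of the alkene, and N2-C3 forms between the nitrogen end and the methylene carbon. In the same step, C8-C3 drops to a single bond and C7-N1 drops to a double bond.

No atom leaves and no hydrogen moves, so the product `CC[C@:8]1(C)[C:7](C(F)(F)F)=[N:1][N:2](C)[CH2:3]1` holds every atom of both molecules. It is a neutral five-membered ring with two adjacent nitrogens. The trifluoromethyl group stays on C7, which is now a ring carbon double-bonded to N1. The methyl group stays on N2, which now links N1 and C3. C3 is a ring methylene between N2 and C8. C8 keeps its methyl and ethyl groups and is now a ring carbon bonded to C7 and C3, with four different neighbours, and the drawing shows one of its two mirror forms.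

For this reaction's class there is a card, counted over 33 reactions that we computed ourselves; as drawn, each is a 1,3-dipolar cycloaddition of a nitrile imine to an alkene, and each has a path that joins its two ends; all of them are computed here along the path that bonds the substituted carbon of the alkene to the carbon end of the dipole, and pair a nitrile imine with a 1,1-disubstituted alkene, allene, a doubly activated cyclic alkene or a doubly activated open-chain alkene. A barrier counts from the separated molecules; all energies are electronic, at ωB97M-V/def2-TZVP//B3LYP-D3(BJ)/def2-SVP in the gas phase. From 3.4 kcal/mol to 11.7 kcal/mol run the middle eight tenths of the card's barriers; the median of all is 7.8 kcal/mol. The card's test on itself: each member is left out in turn and given the median of the others; the mean absolute error is 3.2 kcal/mol, and 39% of the estimates lie within two kcal/mol. For this reaction the estimate, the median of the other members, is 7.7 kcal/mol. The calculation gives a barrier of 9.2 kcal/mol. That lies inside the span of the card's middle eight tenths. The estimate is 1.5 kcal/mol too low; this miss is smaller than the card's mean error, 3.2 kcal/mol. At the saddle point, C7-C8 measures 2.29 Å to 2.45 Å in eight of ten of the card's reactions, 2.34 Å by the card's estimate and 2.36 Å in the calculation; N2-C3 measures 2.18 Å to 2.43 Å in eight of ten of the card's reactions, 2.36 Å by the card's estimate and 2.42 Å in the calculation. The saddle point is early, judged by how far the bond changes have come.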